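`O=[N+]([O-])/[CH:1]=[CH:2]/[CH:6]=[CH2:9].c1cc(C[CH:4]=[O:3])co1`

A nitro group sits directly on C1, at one end of a chain of four carbons, C1, C2, C6 and C9, drawn with double bonds at C1-C2 and C6-C9. The other end, C9, is a methylene end. In the second molecule, an aldehyde, C4 carries O3 as its carbonyl oxygen. Next to C4 stands a methylene group that leads on to a furan ring.

What does the drawing say changes? The reaction reads `O=[N+]([O-])/[CH:1]=[CH:2]/[CH:6]=[CH2:9].c1cc(C[CH:4]=[O:3])co1>>O=[N+]([O-])[C@H:1]1[CH:2]=[CH:6][CH2:9][C@H:4](Cc2ccoc2)[O:3]1`. Two bonds form, C9-C4 and C1-O3, and these close a six-membered ring. C6-C2 rises to a double bond. C9-C6 and C2-C1 drop to single bonds, and C4-O3 drops to a single bond. The step drawn here, read from left to right, is a hetero-Diels-Alder reaction of a diene with a heterodienophile.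

How high should the climb be? The forecaster reasoned that the nitro group would drain the diene of electrons and leave it a poor donor. The aldehyde carbonyl should itself act as an acceptor, so neither partner would supply electrons well. Oxygen bonding at the nitro-bearing C1 should also go against the charges and push the barrier up further. The barrier was thus expected to exceed that of an all-carbon cycloaddition.

How much energy should the step release? The forecaster reasoned that trading two pi bonds for two sigma bonds would still run downhill. It expected the strong carbon-oxygen pi bond of the aldehyde to make the release smaller than in the all-carbon case. Substitution at the ring-forming carbons and the lost conjugation of the nitro diene should trim it further.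

What, then, does the calculation give for the climb? What follows is electronic energy at ωB97M-V/def2-TZVP on geometries from B3LYP-D3(BJ)/def2-SVP in the gas phase, with each barrier counted from the separated molecules, wherever nothing else is named. At the saddle point the reacting atoms form a ring of six atoms, and the path is the exo one. This saddle point comes with a barrier of 26.6 kcal/mol at ωB97M-V/def2-TZVP//B3LYP-D3(BJ)/def2-SVP in the gas phase, in electronic energy, above the separated molecules. The blind forecast of 30.0 kcal/mol for the barrier in electronic energy above the separated molecules at ωB97M-V/def2-TZVP//B3LYP-D3(BJ)/def2-SVP in the gas phase came out 3.4 kcal/mol too high.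

How does that number depend on the level of theory? Keeping the structures of the saddle point and of the minima on both sides as B3LYP-D3(BJ)/def2-SVP gave them, the barrier in electronic energy above the separated molecules in the gas phase is 21.2 kcal/mol at B3LYP-D3(BJ)/def2-SVP, 26.9 kcal/mol at M06-2X/def2-TZVP, 19.0 kcal/mol at PBE0-D3(BJ)/def2-SVP, 28.2 kcal/mol at ωB97X-D/def2-TZVP and 26.6 kcal/mol at ωB97M-V/def2-TZVP.

What does each level do against the one that made the geometries? First, going from B3LYP-D3(BJ)/def2-SVP to M06-2X/def2-TZVP//B3LYP-D3(BJ)/def2-SVP, in electronic energy in the gas phase, raises the barrier, counted from the separated molecules, by 5.7 kcal/mol. Next, going from B3LYP-D3(BJ)/def2-SVP to ωB97X-D/def2-TZVP//B3LYP-D3(BJ)/def2-SVP, in electronic energy in the gas phase, raises the barrier, counted from the separated molecules, by 7.0 kcal/mol. Then, going from B3LYP-D3(BJ)/def2-SVP to PBE0-D3(BJ)/def2-SVP//B3LYP-D3(BJ)/def2-SVP, in electronic energy in the gas phase, lowers the barrier, counted from the separated molecules, by 2.2 kcal/mol.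

What does a continuum around the molecules do to the barrier? At B3LYP-D3(BJ)/def2-SVP, in electronic energy, a conductor-like polarizable continuum model of acetonitrile in place of the gas phase raises the barrier, counted from the separated molecules, by 3.0 kcal/mol, and at B3LYP-D3(BJ)/def2-SVP, in electronic energy, the SMD (solvation model based on density) continuum model of acetonitrile in place of the gas phase raises the barrier, counted from the separated molecules, by 2.4 kcal/mol. Next come the two models of the other solvent. At B3LYP-D3(BJ)/def2-SVP, in electronic energy, a conductor-like polarizable continuum model of toluene in place of the gas phase raises the barrier, counted from the separated molecules, by 1.7 kcal/mol, and at B3LYP-D3(BJ)/def2-SVP, in electronic energy, the SMD (solvation model based on density) continuum model of toluene in place of the gas phase raises the barrier, counted from the separated molecules, by 1.8 kcal/mol.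

Where does the step lead? The path has a reaction energy of -29.1 kcal/mol at ωB97M-V/def2-TZVP//B3LYP-D3(BJ)/def2-SVP in the gas phase, in electronic energy, between the minima at the two ends of the path. The path also has a reaction energy of -26.1 kcal/mol at B3LYP-D3(BJ)/def2-SVP in the gas phase, in electronic energy, between the minima at the two ends of the path. The step shows a reaction energy of -32.9 kcal/mol at ωB97M-V/def2-TZVP//B3LYP-D3(BJ)/def2-SVP in the gas phase, in electronic energy, between the separate, relaxed molecules of the two sides. The blind forecast of -20.0 kcal/mol for the reaction energy in electronic energy between the separate, relaxed molecules of the two sides at ωB97M-V/def2-TZVP//B3LYP-D3(BJ)/def2-SVP in the gas phase came out 12.9 kcal/mol too high.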